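`C[C:3]1=[C:4](Br)[CH2:9][O:7][S@:6](=O)[CH2:1]1`

We start with the six-membered ring on the board and with what hangs on it. C3 carries a methyl group and C4 carries a bromine, and these two carbons share the ring double bond. C1 is a methylene joined to sulfur, C9 is a methylene joined to oxygen, and S6 holds a second oxygen outside the ring. Here is the step as drawn: `C[C:3]1=[C:4](Br)[CH2:9][O:7][S@:6](=O)[CH2:1]1>>C[C:3]([C:4](Br)=[CH2:9])=[CH2:1].O=[S:6]=[O:7]`.

The step drawn here, read from left to right, is a retro-hetero-Diels-Alder loss of sulfur dioxide from a sultine to a diene.

Let us walk through the bonds on the drawing. C1-S6 breaks and C9-O7 breaks. C1-C3 rises to a double bond, C4-C9 rises to a double bond, S6-O7 rises to a double bond, and C3-C4 drops to a single bond. The four carbons remain as the diene, and sulfur departs with its two oxygens.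

How high should the climb be? The forecaster reasoned that a ring of this kind should be fragile next to its sulfone isomer. It inferred from that how high the barrier should be. And where should the step end? The forecaster reasoned that the two broken bonds should be paid for by one net new carbon-carbon pi bond, the conjugation of the diene and the stable sulfur dioxide. It expected the step to be uphill.

Before any number, we fix our terms. The setting, unless another is named: electronic energy, ωB97M-V/def2-TZVP//B3LYP-D3(BJ)/def2-SVP, the gas phase, with a barrier measured from the reactant at its lowest located minimum. For this saddle point the calculation gives a barrier of 25.5 kcal/mol above the reactant at its lowest located minimum, in electronic energy at ωB97M-V/def2-TZVP//B3LYP-D3(BJ)/def2-SVP in the gas phase. The blind forecast of 26.0 kcal/mol for the barrier in electronic energy above the reactant at its lowest located minimum at ωB97M-V/def2-TZVP//B3LYP-D3(BJ)/def2-SVP in the gas phase lies 0.5 kcal/mol over the calculated value and counts as a hit.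

Now we leave the structures alone and look across the levels. With the saddle point and the minima on both sides kept as optimised at B3LYP-D3(BJ)/def2-SVP, the barrier in electronic energy above the reactant at its lowest located minimum in the gas phase comes to 21.7 kcal/mol at B3LYP-D3(BJ)/def2-SVP, 30.1 kcal/mol at M06-2X/6-31G(d), 22.9 kcal/mol at PBE0-D3(BJ)/def2-TZVP, 29.5 kcal/mol at ωB97X-D/def2-SVP and 25.5 kcal/mol at ωB97M-V/def2-TZVP. We can also read these values as shifts, one level at a time. With B3LYP-D3(BJ)/def2-SVP as the reference, M06-2X/6-31G(d)//B3LYP-D3(BJ)/def2-SVP gives a barrier, counted from the reactant at its lowest located minimum, that is 8.4 kcal/mol higher, in electronic energy in the gas phase. Next on our list, with B3LYP-D3(BJ)/def2-SVP as the reference, ωB97X-D/def2-SVP//B3LYP-D3(BJ)/def2-SVP gives a barrier, counted from the reactant at its lowest located minimum, that is 7.8 kcal/mol higher, in electronic energy in the gas phase. The third shift is this one: with B3LYP-D3(BJ)/def2-SVP as the reference, PBE0-D3(BJ)/def2-TZVP//B3LYP-D3(BJ)/def2-SVP gives a barrier, counted from the reactant at its lowest located minimum, that is 1.2 kcal/mol higher, in electronic energy in the gas phase.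

Last, we surround the molecule with a continuum. Going from the gas phase to a conductor-like polarizable continuum model of acetonitrile at B3LYP-D3(BJ)/def2-SVP, in electronic energy, moves the barrier, counted from the reactant at its lowest located minimum, by 0.7 kcal/mol: the two values count as about the same. Staying with that solvent, going from the gas phase to the SMD (solvation model based on density) continuum model of acetonitrile at B3LYP-D3(BJ)/def2-SVP, in electronic energy, moves the barrier, counted from the reactant at its lowest located minimum, by 0.4 kcal/mol: the two values count as about the same. Turning to the other solvent, going from the gas phase to a conductor-like polarizable continuum model of toluene at B3LYP-D3(BJ)/def2-SVP, in electronic energy, moves the barrier, counted from the reactant at its lowest located minimum, by 0.3 kcal/mol: the two values count as about the same. Once more for that solvent, going from the gas phase to the SMD (solvation model based on density) continuum model of toluene at B3LYP-D3(BJ)/def2-SVP, in electronic energy, moves the barrier, counted from the reactant at its lowest located minimum, by 0.2 kcal/mol: the two values count as about the same.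

That leaves the far end of the step. The path has a reaction energy that comes to 6.9 kcal/mol between the minima at the two ends of the path, in electronic energy at ωB97M-V/def2-TZVP//B3LYP-D3(BJ)/def2-SVP in the gas phase. The geometry's own level gives a reaction energy that comes to 9.7 kcal/mol between the minima at the two ends of the path, in electronic energy at B3LYP-D3(BJ)/def2-SVP in the gas phase. The separated products show a reaction energy that comes to 11.3 kcal/mol between the separate, relaxed molecules of the two sides, in electronic energy at ωB97M-V/def2-TZVP//B3LYP-D3(BJ)/def2-SVP in the gas phase. The blind forecast of 6.0 kcal/mol for the reaction energy in electronic energy between the separate, relaxed molecules of the two sides at ωB97M-V/def2-TZVP//B3LYP-D3(BJ)/def2-SVP in the gas phase lies 5.3 kcal/mol under the calculated value.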